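Which bonds change when this amine borane meets this ketone, and how high does the calculation put the barrier?

Start with what the drawing tells you, the reaction as written: `[BH3-:1][NH3+:9].FC(F)[C:4](c1ccc(Br)cc1)=[O:8]>>[BH2:1][NH2:9].FC(F)[C@@H:4](c1ccc(Br)cc1)[OH:8]`. The step drawn here, read from left to right, is a transfer of two hydrogens from an amine borane to a carbonyl group.

On the left stand two molecules. In the amine borane, boron B1 and nitrogen N9 are directly bonded and carry nothing but hydrogens, three on each atom. B1 is drawn with a formal negative charge and N9 with a formal positive charge. One hydrogen on each atom moves: call them H1 on B1 and H9 on N9. In the ketone, the carbonyl carbon C4 is double-bonded to oxygen O8, and C4 carries two further groups: a difluoromethyl group and a phenyl ring with a bromine atom para to C4. O8 bears nothing beyond C4. The two fluorines stand on the carbon next to C4 and the bromine stands on the ring, so neither halogen is on a reacting atom.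

Now take the named atoms in turn. The B1-H1 bond breaks, and H1 goes to carbon: the H1-C4 bond forms. The H9-N9 bond breaks, and H9 goes to oxygen: the H9-O8 bond forms. C4-O8 drops to a single bond.

On the right, C4 bears the former H1 and a hydroxyl group made of O8 and the former H9 beside its two original groups, and it is drawn as a stereocentre with one defined configuration. B1 and N9 each carry two hydrogens and are drawn with no formal charges.

Geometries from B3LYP-D3(BJ)/def2-SVP; on them electronic energies in the gas phase, barriers from the complex of the two partners. The two molecules first bind to a complex that lies 6.8 kcal/mol below them at M06-2X/def2-TZVP; from the separated molecules the saddle point stands at 1.1 kcal/mol: the barriers here count from the complex, where the climb starts. This step's barrier reads 7.9 kcal/mol at M06-2X/def2-TZVP and 9.6 kcal/mol at ωB97M-V/def2-TZVP, a move by +1.7 kcal/mol. The 155 steps of its class computed alike show +2.3 kcal/mol in the median for that change, eight of ten between +1.7 kcal/mol and +2.9 kcal/mol: this step lies at the lower edge of that span. Add the class's median to a barrier at M06-2X/def2-TZVP: in eight of ten or more of these steps the sum lay within 0.6 kcal/mol of the barrier at ωB97M-V/def2-TZVP; on a next step of the class allow for as much. On this step itself 7.9 kcal/mol with the median added gives 10.2 kcal/mol, 0.6 kcal/mol from the 9.6 kcal/mol at ωB97M-V/def2-TZVP: within that allowance; taken as it is, the barrier at M06-2X/def2-TZVP misses that at ωB97M-V/def2-TZVP by 1.7 kcal/mol; this step is itself among the 155 steps counted.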